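Student: How high is the barrier for `c1cc([S@@:3]([S:4][CH3:8])=[O:6])ccn1>>[CH2:8]=[S:4].c1cc([S:3][OH:6])ccn1`, and how much does that number depend on the level of theory?

Tutor: Start with the bonds. H8-O6 forms, while H8-C8 and S4-S3 break. C8-S4 rises to a double bond, and S3-O6 drops to a single bond. Now read the reactant as drawn: S3 carries the nitrogen-containing six-membered ring, the oxygen O6 and the sulfur S4, and S4 carries the methyl carbon C8. H8 begins on C8 and ends on O6. One molecule comes apart into two: a small one made of C8 and S4, and a ring-bearing one in which S3 is joined to O6, with the former H8 at the end of the chain. The step drawn here, read from left to right, is a syn elimination of a thiosulfinate over five centres, giving a thiocarbonyl compound and a sulfenic acid.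

The saddle point and the minima on both sides were optimised at B3LYP-D3(BJ)/def2-SVP, and every other level here is a single point on those geometries. Two questions are open. What does each of the other levels do to the barrier, and what is the barrier at each of them? Before any energy, one convention: unless something else is named, an energy here is an electronic energy at B3LYP-D3(BJ)/def2-SVP in the gas phase and a barrier is counted from the reactant at its lowest located minimum.

Take the shifts one level at a time, beginning with a change of basis set alone. Going from B3LYP-D3(BJ)/def2-SVP to B3LYP-D3(BJ)/6-31G(d)//B3LYP-D3(BJ)/def2-SVP, in electronic energy in the gas phase, raises the barrier, counted from the reactant at its lowest located minimum, by 4.6 kcal/mol. Now change the functional and keep the basis set of the geometry's own level. Going from B3LYP-D3(BJ)/def2-SVP to PBE0-D3(BJ)/def2-SVP//B3LYP-D3(BJ)/def2-SVP, in electronic energy in the gas phase, moves the barrier, counted from the reactant at its lowest located minimum, by 0.8 kcal/mol: the two values count as about the same. Keep that functional and change the basis set. Going from B3LYP-D3(BJ)/def2-SVP to PBE0-D3(BJ)/def2-TZVP//B3LYP-D3(BJ)/def2-SVP, in electronic energy in the gas phase, raises the barrier, counted from the reactant at its lowest located minimum, by 8.9 kcal/mol. A third functional comes next, on two basis sets. Going from B3LYP-D3(BJ)/def2-SVP to ωB97X-D/6-311+G(d,p)//B3LYP-D3(BJ)/def2-SVP, in electronic energy in the gas phase, raises the barrier, counted from the reactant at its lowest located minimum, by 6.3 kcal/mol. Its other level is the last of the shifts. Going from B3LYP-D3(BJ)/def2-SVP to ωB97X-D/def2-SVP//B3LYP-D3(BJ)/def2-SVP, in electronic energy in the gas phase, raises the barrier, counted from the reactant at its lowest located minimum, by 3.4 kcal/mol.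

Now the barriers themselves, in that same order of levels. With the saddle point and the minima on both sides kept as optimised at B3LYP-D3(BJ)/def2-SVP, the barrier in electronic energy above the reactant at its lowest located minimum in the gas phase comes to 17.7 kcal/mol at B3LYP-D3(BJ)/def2-SVP, 22.3 kcal/mol at B3LYP-D3(BJ)/6-31G(d), 18.5 kcal/mol at PBE0-D3(BJ)/def2-SVP, 26.6 kcal/mol at PBE0-D3(BJ)/def2-TZVP, 24.0 kcal/mol at ωB97X-D/6-311+G(d,p) and 21.1 kcal/mol at ωB97X-D/def2-SVP.

One more question remains: how do the two sides of the reaction stand, with `CS[S@@](=O)c1ccncc1` on the left and `C=S` and `OSc1ccncc1` on the right? The calculation opens with an 18.7 kcal/mol reaction energy at B3LYP-D3(BJ)/def2-SVP in the gas phase, in electronic energy, between the separate, relaxed molecules of the two sides. The basis-set change from before brings a 22.2 kcal/mol reaction energy at B3LYP-D3(BJ)/6-31G(d)//B3LYP-D3(BJ)/def2-SVP in the gas phase, in electronic energy, between the separate, relaxed molecules of the two sides. The second functional gives a 21.7 kcal/mol reaction energy at PBE0-D3(BJ)/def2-SVP//B3LYP-D3(BJ)/def2-SVP in the gas phase, in electronic energy, between the separate, relaxed molecules of the two sides. Its other basis set gives a 30.6 kcal/mol reaction energy at PBE0-D3(BJ)/def2-TZVP//B3LYP-D3(BJ)/def2-SVP in the gas phase, in electronic energy, between the separate, relaxed molecules of the two sides. The third functional gives a 15.1 kcal/mol reaction energy at ωB97X-D/6-311+G(d,p)//B3LYP-D3(BJ)/def2-SVP in the gas phase, in electronic energy, between the separate, relaxed molecules of the two sides. Its remaining level closes the series with a 15.5 kcal/mol reaction energy at ωB97X-D/def2-SVP//B3LYP-D3(BJ)/def2-SVP in the gas phase, in electronic energy, between the separate, relaxed molecules of the two sides. Outside that comparison, ωB97M-V/def2-TZVP, which benchmarks usually find more accurate, gives this step a barrier of 29.4 kcal/mol and a reaction energy of +24.3 kcal/mol on the same geometries.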